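`O=[N+]([O-])[C@H]1[C@H](C(F)(F)F)[C@@H:2]2[C:6](=O)[O:9][C@H:7]1[CH:4]=[CH:3]2`

Two bonds have to break, C2-C6 and C7-O9, and no new bond joins atoms that were apart. The reaction as drawn: `O=[N+]([O-])[C@H]1[C@H](C(F)(F)F)[C@@H:2]2[C:6](=O)[O:9][C@H:7]1[CH:4]=[CH:3]2>>O=[C:6]=[O:9].O=[N+]([O-])[C@H]1[C@H](C(F)(F)F)[CH:2]=[CH:3][CH:4]=[CH:7]1`. The step drawn here, read from left to right, is a retro-Diels-Alder loss of carbon dioxide from the bicyclic adduct of a 2-pyrone and an alkene.

Reading the reactant, `O=[C:6]1[O:9][C@H:7]2[CH:4]=[CH:3][C@@H:2]1[C@@H](C(F)(F)F)[C@@H]2[N+](=O)[O-]`, atom by atom. C2 and C7 are the bridgeheads of the bicycle, and three bridges run between them. One bridge is the ester link: C6, which carries the carbonyl oxygen, is bonded to C2, and O9 joins C6 to C7. The second bridge is the ring double bond, with C3 on the C2 side and C4 on the C7 side. The third bridge is a pair of saturated carbons: the one bearing the trifluoromethyl group is bonded to C2, and the one bearing the nitro group is bonded to C7. Both of those carbons keep their groups in the drawn product.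

Cut the two bonds and C6 leaves with O9 as carbon dioxide, `O=[C:6]=[O:9]`. What stays behind, `O=[N+]([O-])[C@@H]1[CH:7]=[CH:4][CH:3]=[CH:2][C@H]1C(F)(F)F`, is a six-membered carbon ring with the nitro and trifluoromethyl groups on neighbouring carbons. Redrawing that ring: C2-C3 rises to a double bond, C4-C7 rises to a double bond, and C3-C4 drops to a single bond. In the carbon dioxide, O9-C6 rises to a double bond.

Conventions for these notes: barriers are counted from the minimum at the reactant end of the path; unless something else is named they are given in electronic energy, in the gas phase, at B3LYP-D3(BJ)/def2-SVP. Also, bond orders are Wiberg bond orders in the IAO basis and charges are IAO charges.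

Now along the path. Watch C2-C6 and C7-O9: 4% of the way along the stretch of the path in which the bonds change the electronic energy at B3LYP-D3(BJ)/def2-SVP in the gas phase lies 10.9 kcal/mol above the minimum at the reactant end of the path; C2-C6 measures 1.54 Å (bond order 0.92), C7-O9 measures 1.64 Å (0.81).

Where does the transition state lie? The transition state lies at 50% of the stretch of the path in which the bonds change. And what do C2-C6 and C7-O9 look like there? 50% of the way along the stretch of the path in which the bonds change the electronic energy at B3LYP-D3(BJ)/def2-SVP in the gas phase lies 33.1 kcal/mol above the minimum at the reactant end of the path; C2-C6 measures 1.80 Å (bond order 0.58), C7-O9 measures 2.13 Å (0.30).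

How high is the barrier? The calculation gives a barrier in electronic energy above the minimum at the reactant end of the path at B3LYP-D3(BJ)/def2-SVP in the gas phase that comes to 33.1 kcal/mol. Beside it stands a barrier in electronic energy above the minimum at the reactant end of the path at ωB97M-V/def2-TZVP//B3LYP-D3(BJ)/def2-SVP in the gas phase that comes to 40.2 kcal/mol.

Is the transition state early, central or late? Early or late is judged here by the bond orders: on average the two breaking bonds have come 53% of their way at the transition state (early under 40%, late over 60%), which makes it central; the place on the way, in per cent of the stretch, is a second measure.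

Do the two bonds change together or one after the other? Along the path C7-O9 changes before C2-C6. Which of C7-O9 and C2-C6 has come further at the transition state? At the transition state, C7-O9 is further along than C2-C6. Where along the stretch does each of the two bonds make its change? C7-O9 reaches half of its change at 39% of the stretch of the path in which the bonds change, and C2-C6 reaches half of its change at 58% of that stretch. The path has a single stage.

Again C2-C6 and C7-O9: 96% of the way along the stretch of the path in which the bonds change the electronic energy at B3LYP-D3(BJ)/def2-SVP in the gas phase lies 11.2 kcal/mol above the minimum at the reactant end of the path; C2-C6 measures 2.36 Å (bond order 0.09), C7-O9 measures 2.42 Å (0.03). From the point at 96% of that stretch the energy has 22.2 kcal/mol yet to fall to the minimum at the product end of the path. The step comes out with a reaction energy in electronic energy between the minima at the two ends of the path at B3LYP-D3(BJ)/def2-SVP in the gas phase that comes to -11.0 kcal/mol.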